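`O[CH:1]=[O:3].C/[CH:6]=[C:4](/C)N`

Look at the ring of four atoms in which everything happens: C1, O3, C6 and C4. That is the ring the reacting atoms form at the saddle point. Where do these atoms come from? C1 and O3 are the carbonyl carbon and the carbonyl oxygen of `O[CH:1]=[O:3]`. C4 and C6 are the two alkene carbons of `C/[CH:6]=[C:4](/C)N`; C4 bears the amino group and a methyl group, C6 bears a methyl group and a hydrogen.

Now read the product, `C[C@H:6]1[O:3][C@@H:1](O)[C@@:4]1(C)N`, against these two molecules. C4-C1 forms. C6-O3 forms. C4-C6 drops to a single bond, and C1-O3 drops to a single bond as well. The hydroxyl group stays on C1, the amino group stays on C4, and the drawn product is a ring of three carbons and one oxygen.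

You now have the step. What do you still lack? A height for the saddle point. And here you must be careful, since a barrier is always a barrier at some named level. The saddle point and the minima on both sides were optimised at B3LYP-D3(BJ)/def2-SVP in the gas phase; every other level is a single point on those geometries. Keep one convention in mind: energies are given in electronic energy at B3LYP-D3(BJ)/def2-SVP in the gas phase, unless something else is named, and a barrier is counted from the separated molecules.

How high is the saddle point at the geometry's own level? The calculation finds a barrier in electronic energy above the separated molecules at B3LYP-D3(BJ)/def2-SVP in the gas phase that comes to 60.2 kcal/mol.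

What remains when the dispersion term is left out? On the same geometries you get a barrier in electronic energy above the separated molecules at B3LYP/def2-SVP//B3LYP-D3(BJ)/def2-SVP in the gas phase that comes to 65.9 kcal/mol. Put as a difference, at B3LYP-D3(BJ)/def2-SVP, in electronic energy, the D3(BJ) dispersion term lowers the barrier, counted from the separated molecules, by 5.7 kcal/mol.

Next in line are the two levels that use the other basis set. What does the first of them say? It yields a barrier in electronic energy above the separated molecules at M06-2X/def2-TZVP//B3LYP-D3(BJ)/def2-SVP in the gas phase that comes to 62.6 kcal/mol. As for the shift, set against B3LYP-D3(BJ)/def2-SVP, M06-2X/def2-TZVP//B3LYP-D3(BJ)/def2-SVP raises the barrier, counted from the separated molecules, by 2.4 kcal/mol, both in electronic energy in the gas phase.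

And the remaining level? Here the energy evaluation returns a barrier in electronic energy above the separated molecules at ωB97M-V/def2-TZVP//B3LYP-D3(BJ)/def2-SVP in the gas phase that comes to 60.9 kcal/mol. For its shift, set against B3LYP-D3(BJ)/def2-SVP, ωB97M-V/def2-TZVP//B3LYP-D3(BJ)/def2-SVP moves the barrier, counted from the separated molecules, by 0.7 kcal/mol, which counts as about the same, both in electronic energy in the gas phase.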